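Note to self on the elimination of `C[Se@@](=O)[C@@H]1CCCCC1=O`, with labels `C[Se@@:1](=[O:5])[C@H:6]1C(=O)CCC[CH2:4]1`. On seeing the structures, the forecaster thought of a closed loop in which O5 reaches round to take H4 from C4. Read off the drawing: H4-O5 forms, H4-C4 breaks and C6-Se1 breaks, which leaves `C[Se:1][OH:5]` and `O=C1[CH:6]=[CH:4]CCC1`. Se1 sits on C6, the carbon next to the ketone, and C4 is the ring carbon on the other side of C6.

The forecaster reasoned that the barrier should depend on the cost of the cyclic arrangement, on a weak link from carbon to selenium and on the basicity of O5. It reasoned that the new double bond would be helped by conjugation with the ketone, and that the ketone would also weaken C6-Se1. The forecaster mistakenly argued that the ring would already put H4 roughly eclipsed with Se1, though the chair in fact holds them staggered, and on that premise judged that reaching the needed geometry should cost next to nothing. The forecaster concluded that the climb should be an easy one. For the geometry it expected C6-Se1 to be clearly stretched at the saddle point. It expected H4-C4 to be stretched as well, with the transfer of H4 still incomplete. The forecaster judged that the breaking bonds and the new double bond would all be only partly changed, so it guessed a central transition state.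

Now the computed structure. The reacting atoms form a ring of five atoms at the saddle point, and the optimised geometry has an angle H4-C4-C6-Se1 of 7° at the transition state. H4-C4 starts from an H4-C4 distance of 1.11 Å at the reactant end of the path, and the saddle point shows an H4-C4 distance of 1.27 Å at the transition state. On this bond, the forecast of 1.35 Å for H4-C4 came out 0.08 Å too long, which counts as a hit. The partner contact of H4 is an H4-O5 distance of 1.35 Å. For the selenium side, the calculation finds a C6-Se1 distance of 2.08 Å at the reactant end of the path and then a C6-Se1 distance of 2.55 Å at the transition state. The forecast of 2.35 Å for C6-Se1 came out 0.20 Å too short.

The vibration at the saddle point has a single imaginary frequency of 800i cm-1. Within it, H4-O5 makes up 58% of the stretching of the three forming and breaking bonds in the imaginary mode, and C6-Se1 makes up 1% of the stretching of the three forming and breaking bonds in the imaginary mode.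

Next question: how far has each bond come? A convention to note: bond orders are Wiberg bond orders in the IAO basis and charges are IAO charges, at B3LYP-D3(BJ)/def2-SVP. For the hydrogen, H4-C4 has made 42% of its change in bond order at the transition state and H4-O5 has made 40% of its change in bond order. For selenium, C6-Se1 has made 49% of its change in bond order. As an overall figure, the three forming and breaking bonds have made 44% of their change in bond order on average. Also worth keeping is a synchronicity of 0.93 at the transition state. Regarding the place of the saddle point on the path, the blind forecast that the transition state would be central holds: this is a central transition state.

Finally the energies. Convention for these: what follows is electronic energy at M06-2X/def2-TZVP on geometries from B3LYP-D3(BJ)/def2-SVP in the gas phase wherever nothing else is named, with each barrier counted from the minimum at the reactant end of the path. The step ends with a -12.5 kcal/mol reaction energy in electronic energy between the minima at the two ends of the path at M06-2X/def2-TZVP//B3LYP-D3(BJ)/def2-SVP in the gas phase. The functional matters here: one alternative gives a 14.4 kcal/mol barrier in electronic energy above the minimum at the reactant end of the path at B3LYP-D3(BJ)/def2-TZVP//B3LYP-D3(BJ)/def2-SVP in the gas phase. The reference value is a 19.5 kcal/mol barrier in electronic energy above the minimum at the reactant end of the path at M06-2X/def2-TZVP//B3LYP-D3(BJ)/def2-SVP in the gas phase. Against that number, the blind forecast of 18.0 kcal/mol for the barrier in electronic energy above the minimum at the reactant end of the path at M06-2X/def2-TZVP//B3LYP-D3(BJ)/def2-SVP in the gas phase came out 1.5 kcal/mol too low, which counts as a hit.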